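`C[SiH:2](C)[CH2:9]/[CH:5]=[CH:4]/OC(F)(F)F`

The reactant carries a dimethylsilyl group on the methylene carbon C9 and a trifluoromethoxy group on the vinylic carbon C4, with the vinylic carbon C5 between them. As drawn, the reaction is `C[SiH:2](C)[CH2:9]/[CH:5]=[CH:4]/OC(F)(F)F>>C[SiH:2](C)[C@H:4](OC(F)(F)F)[CH:5]=[CH2:9]`. As drawn, from left to right, this step is a 1,3-silyl shift of an allylsilane.

The silicon atom Si2 bears two methyl groups and one hydrogen besides its bond to C9, and these three substituents stay on it throughout the step. The reacting carbons form a chain of three, C9, C5 and C4. C9 is joined by single bonds to Si2 and C5 and carries two hydrogens, C5 bears one hydrogen, and C4 bears one hydrogen and the oxygen of the trifluoromethoxy group. The double bond between C5 and C4 is drawn trans, with C9 and that oxygen across it. The oxygen is joined on its other side to the trifluoromethyl group, whose carbon and three fluorine atoms stand outside the reacting atoms. Reactant and product are isomers.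

The Si2-C4 bond forms and the Si2-C9 bond breaks, so silicon changes its carbon partner across the three-carbon chain. The C9-C5 bond rises to a double bond, and the C5-C4 bond drops to a single bond. The product thus has a terminal vinyl group, made up of C5 and C9, attached to C4. C4 is now a saturated carbon bearing hydrogen, oxygen, silicon and C5: four different substituents, a stereocentre drawn with one configuration.

The geometries come from B3LYP-D3(BJ)/def2-SVP; the barriers, electronic energies in the gas phase, count from the reactant at its lowest located minimum. -1.9 kcal/mol: by so much this step's barrier moves from B3LYP/def2-SVP, 55.8 kcal/mol, to B3LYP-D3(BJ)/def2-SVP, 53.9 kcal/mol. The 138 steps of its class computed alike show -1.6 kcal/mol in the median for that change, eight of ten between -2.6 kcal/mol and -0.4 kcal/mol: this step lies inside that span. What to allow for on a next step of this class computed alike: 1.2 kcal/mol around the barrier at B3LYP/def2-SVP with the class's median added, as in eight of ten or more of these steps. On this step itself 55.8 kcal/mol with the median added gives 54.2 kcal/mol, 0.3 kcal/mol from the 53.9 kcal/mol at B3LYP-D3(BJ)/def2-SVP: within that allowance; with nothing added the two barriers lie 1.9 kcal/mol apart; this step is one of the 138 steps counted.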